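The two molecules are `C=CC=O`, labelled `[CH2:6]=[CH:9][CH:8]=[O:4]`, and `C1=COCCC1`, labelled `C1CO[CH:5]=[CH:1]C1`. In the aldehyde a chain of four atoms runs from the methylene end C6 through C9 and C8 to the carbonyl oxygen O4. In the six-membered cyclic ether the double bond C5-C1 sits inside the ring; C5 carries the ring oxygen, and C1 is joined to a ring methylene group.

Which bonds must change to reach `[CH:9]1=[CH:8][O:4][C@H:1]2CCCO[C@H:5]2[CH2:6]1`? C6-C5 forms and O4-C1 forms, so a second six-membered ring is fused onto the ether ring. Inside the chain, C6-C9 drops to a single bond, C9-C8 rises to a double bond, and C8-O4 drops to a single bond. C5-C1 drops to a single bond as well. The reacting atoms form a ring of six atoms at the transition state, and the arrangement treated is exo.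

What would one expect from the structures alone? The forecaster reasoned that the ring oxygen pushes electron density onto C1 and that O4 draws density away from C6. It reasoned that the natural polar pairing would join C1 to C6 and C5 to O4, the reverse of the pairing at hand. The forecaster concluded that the donor-acceptor help should be largely missing here, so the barrier should be raised and the transition state should sit centrally on the path. The carbon-carbon bond was expected to change before the carbon-oxygen bond, because the forecaster thought the interaction at the chain terminus the more developed one. A single passage through one transition state, with no intermediate, was expected.

Two conventions come before the numbers. For the energies, energies are given in electronic energy at B3LYP-D3(BJ)/def2-SVP in the gas phase, unless something else is named, and a barrier is counted from the complex of the two partners. For the bonds, by bond order is meant the Wiberg bond order in the IAO basis, by charge the IAO charge.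

Where is the top of the path, and where do the two new bonds stand there? In the calculation, at 46% of the stretch of the path in which the bonds change the electronic energy at B3LYP-D3(BJ)/def2-SVP in the gas phase is 28.1 kcal/mol above the complex of the two partners, with C6-C5 at 1.97 Å (bond order 0.51), O4-C1 at 2.17 Å (0.31). The blind forecast that the transition state would be central holds: judged by how far the bond changes have come, the transition state is central.

How high is that top? The path's own level yields a 28.1 kcal/mol barrier in electronic energy above the complex of the two partners at B3LYP-D3(BJ)/def2-SVP in the gas phase. The second level, applied to the same geometry, has a 32.4 kcal/mol barrier in electronic energy above the complex of the two partners at ωB97M-V/def2-TZVP//B3LYP-D3(BJ)/def2-SVP in the gas phase. On the height, the blind forecast of 26.0 kcal/mol for the barrier in electronic energy above the complex of the two partners at B3LYP-D3(BJ)/def2-SVP in the gas phase was 2.1 kcal/mol too low.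

The next thing to look at is the ring closure beyond the top, with attention to the oxygen end. Further toward the product, at 75% of the stretch of the path in which the bonds change the electronic energy at B3LYP-D3(BJ)/def2-SVP in the gas phase is 13.7 kcal/mol above the complex of the two partners, with C6-C5 at 1.63 Å (bond order 0.90), O4-C1 at 1.91 Å (0.66).

Does anything interrupt the passage between reactants and product? The blind forecast that the path would run in one stage holds: the path runs in one stage.

That leaves the sequence of the two new bonds: the forecast that C6-C5 would change before O4-C1 along the path has the numbers leaning in its favour: they put C6-C5 ahead, though not by enough on every measure for a firm call.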